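What does the step `C[C:7](C#N)=[CH2:5].FC(F)(F)[C:10](=[O:2])[O:8][OH:9]>>C[C@@:7]1(C#N)[CH2:5][O:9]1.FC(F)(F)[C:10]([OH:2])=[O:8]` do to its named atoms, and what barrier belongs to it?

The answer starts from the groups at the reacting atoms. In the alkene `[CH2:5]=[C:7](C)C#N`, C7 carries a methyl group and a cyano group and is joined by a double bond to C5, a methylene end with two hydrogens and no other substituent. The second molecule, the peracid `[O:2]=[C:10]([O:8][OH:9])C(F)(F)F`, holds a chain of atoms running from its carbonyl carbon C10 through O8 to O9, and O9 ends that chain with its hydrogen H9. C10 also carries the doubly bonded O2 and a trifluoromethyl group. As drawn, from left to right, this step is an epoxidation of an alkene by a peracid (the Prilezhaev reaction).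

O9 is the atom handed over from the peracid to the alkene. The bond O9-O8 breaks. C5-O9 forms and C7-O9 forms, two new bonds that end at the same oxygen, and C5-C7 drops to a single bond. H9 changes partner within the peracid: O9-H9 breaks and H9-O2 forms. C10-O2 drops to a single bond and O8-C10 rises to a double bond, so the two oxygens on C10 exchange roles: O8 is now the carbonyl oxygen and O2 the hydroxyl oxygen.

What is new in the product `C[C@@:7]1(C#N)[CH2:5][O:9]1` is its three-membered ring of C5, C7 and O9; C7 there bears the methyl and cyano groups, C5 its two hydrogens, and C7 is drawn with one definite configuration. The remainder of the peracid is the carboxylic acid `[O:8]=[C:10]([OH:2])C(F)(F)F`, which keeps the trifluoromethyl group on C10.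

Counted from the separated molecules: electronic energies, gas phase, geometries from B3LYP-D3(BJ)/def2-SVP throughout. At B3LYP/def2-SVP this step's barrier is 14.9 kcal/mol, at B3LYP-D3(BJ)/def2-SVP 11.4 kcal/mol: a move by -3.5 kcal/mol. For that change the class's median is -4.3 kcal/mol over 149 steps computed alike; eight of ten lie between -5.4 kcal/mol and -3.5 kcal/mol; this step lies at the upper edge of that span. Add the class's median to a barrier at B3LYP/def2-SVP: in eight of ten or more of these steps the sum lay within 1.1 kcal/mol of the barrier at B3LYP-D3(BJ)/def2-SVP; on a next step of the class allow for as much. For this step the sum is 10.6 kcal/mol and the barrier at B3LYP-D3(BJ)/def2-SVP 11.4 kcal/mol: 0.8 kcal/mol apart, within the allowance.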